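What actually happens at the labelled atoms of this reaction, `F[C:9]F.CC[C:1](C=O)=[CH2:4]>>CC[C@@:1]1(C=O)[C:9](F)(F)[CH2:4]1`?

Start with what sits on them as drawn: C9 bears two fluorine atoms, C1 bears an ethyl group and an aldehyde group, and C4 is the methylene end of the double bond C4-C1. As drawn, from left to right, this step is an addition of a singlet carbene to an alkene (cyclopropanation).

Now take the left side, where two molecules stand. The first, `F[C:9]F`, is a single carbon, C9, with its two fluorine atoms and two bonds in all. The second, `[CH2:4]=[C:1](C=O)CC`, is an aldehyde with a carbon-carbon double bond between C1 and C4. The right side holds one molecule, `CC[C@:1]1(C=O)[CH2:4][C:9]1(F)F`, which contains a three-membered ring of carbon atoms. Two bonds are new on that side, C9-C4 and C9-C1, and both start from the carbene carbon. C4-C1 drops to a single bond, and no bond is gone outright. C9 enters with two bonds and stands with four in the product; C1 is drawn there with a defined configuration, its four substituents all different.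

Everything here is at B3LYP-D3(BJ)/def2-SVP in the gas phase, the geometries and harmonic frequencies too; the two reaction energies told here are taken between the separate, relaxed molecules of the two sides, as the product side's energy less the reactant side's; in this class two molecules become one. A correction of +3.8 kcal/mol leads from this step's reaction energy of -53.1 kcal/mol in electronic energy to -49.3 kcal/mol with zero-point energy. Zero-point energy is what vibrations hold even at absolute zero; where two molecules join, part of their translation and rotation turns into new vibrations, which add to the product side's zero-point energy. Leaving the class aside and counting all 22,029 computed steps in which two molecules become one, none larger than 28 non-hydrogen atoms, +4.5 kcal/mol is the median correction, and from +3.4 kcal/mol to +5.6 kcal/mol lie four in five; a step of an unknown class can go by this: add 4.5 kcal/mol to its electronic reaction energy, give or take 1.1 kcal/mol. That count is mostly of cycloadditions, though, and a whole class of any kind can lie outside its margin. Among 134 counted steps of this class the median correction is +4.0 kcal/mol; +3.6 kcal/mol to +4.3 kcal/mol holds four in five; the step told here stands inside that range. On a further step of the class the estimate of the reaction energy with zero-point energy is its electronic reaction energy plus 4.0 kcal/mol, give or take 0.4 kcal/mol, that range's farthest reach from its median; such a margin covers the correction alone and says nothing of how accurate either reaction energy is. On this step the coarser rule gives -48.6 kcal/mol against -49.3 kcal/mol computed: 0.7 kcal/mol apart, inside the coarser rule's margin of 1.1 kcal/mol. The class's rule yields -53.1 kcal/mol plus 4.0 kcal/mol, that is -49.1 kcal/mol, and leaves 0.2 kcal/mol to the computed -49.3 kcal/mol: inside the class's margin of 0.4 kcal/mol; of the two the class's rule lands nearer.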